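`C[C:2](N/[C:3](C)=[CH:9]/O)=[O:5]`

The bonds to be made and altered lie among C2, C3, C9 and O5 in `C[C:2](N/[C:3](C)=[CH:9]/O)=[O:5]>>C[C:2]12N[C:3]1(C)[CH:9](O)[O:5]2`. A carbon-carbon bond forms, a carbon-oxygen bond forms, a carbon-carbon double bond becomes a single bond and a carbon-oxygen double bond becomes a single bond: this pattern the step shares with the other members of its class, steps that start from one molecule, all from a public data set, all recomputed alike. For the class it counts which bonds change and which of them share an atom, nothing else in the molecule; no member has more than 9 non-hydrogen atoms. The reactant is an open-chain secondary amide. C2 is its carbonyl carbon: it bears a methyl group, the double bond to O5 and the amide nitrogen. That nitrogen carries one hydrogen and links C2 to C3. C3 bears a second methyl group and a double bond to C9, and C9 bears a hydroxyl group and one hydrogen, making this end of the molecule an enol. In the reactant the nitrogen is the one atom between C2 and C3, and O5 and C9 are unbonded. In the step, C2-C3 forms between the carbonyl carbon and the nitrogen-bearing enol carbon, and C9-O5 forms between the hydroxyl-bearing enol carbon and the carbonyl oxygen. C3-C9 drops to a single bond, and C2-O5 drops to a single bond. The product is bicyclic: a three-membered ring of C2, the nitrogen and C3 shares the new C2-C3 bond with a four-membered ring of C2, C3, C9 and O5. Each of C2, C3 and C9 now has four single bonds, and O5 is an ether oxygen between C2 and C9. Electronic energies in the gas phase, barriers from the minimum at the reactant end of the path; both levels on geometries from B3LYP-D3(BJ)/def2-SVP. From B3LYP-D3(BJ)/def2-SVP to ωB97M-V/def2-TZVP this step's barrier goes from 79.7 kcal/mol to 75.0 kcal/mol: by -4.7 kcal/mol. For that change the class's median is -2.7 kcal/mol over 118 steps computed alike; eight of ten lie between -4.7 kcal/mol and -1.2 kcal/mol; this step lies at the lower edge of that span. The barrier at ωB97M-V/def2-TZVP of a next step computed alike is estimated by its barrier at B3LYP-D3(BJ)/def2-SVP with the class's median added, give or take 2.0 kcal/mol: eight of ten or more of the counted steps lay inside. This step's own barriers, 79.7 kcal/mol at B3LYP-D3(BJ)/def2-SVP and 75.0 kcal/mol at ωB97M-V/def2-TZVP, differ by 4.7 kcal/mol; once the median is added the distance is 2.0 kcal/mol (the sum: 77.0 kcal/mol): within the allowance. This step is one of the 118 steps counted.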